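Start where nothing has changed yet, and ask only what the drawings allow. One partner is `C[C-:2]=[N+:9]=[CH2:4]`: a chain of three reacting atoms, C2, N9 and C4, with a methyl group on C2, a formal negative charge on C2 and a formal positive charge on N9. The other is `O[C:5]#[C:1]O`, a triple bond between C1 and C5 with a hydroxyl group on each carbon. The product is `C[C:2]1=[N:9][CH2:4][C:5](O)=[C:1]1O`, a ring of five atoms.

What has to happen to get from the one drawing to the other? C1-C2 forms. C4-C5 forms. C1-C5 drops to a double bond, and C4-N9 drops to a single bond. The formal charges on C2 and N9 are gone in the product. That is all the drawings say.

What do they leave open? Where on the way does the transition state lie? How long are the two new bonds there? How far along is each of them? How high is the climb? And do the changes come in one stage or in several? None of this can be read off a drawing, and each needs its own number.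

Two conventions have to be fixed, or the numbers mean nothing. On the counting of bonds, by bond order is meant the Wiberg bond order in the IAO basis. On the energies, the level is B3LYP-D3(BJ)/def2-SVP in the gas phase and the energies are given in electronic energy, unless something else is named; a barrier is counted from the complex of the two partners.

Now to the top of the path. The reacting atoms form a ring of five atoms there, and the things to look at are the two gaps that close it, between C1 and C2 and between C4 and C5. In the calculation, at 20% of the stretch of the path in which the bonds change the electronic energy at B3LYP-D3(BJ)/def2-SVP in the gas phase is 20.1 kcal/mol above the complex of the two partners, with C1-C2 at 2.52 Å (bond order 0.19), C4-C5 at 2.39 Å (0.19). Is this point the saddle itself? Yes: the transition state comes at 20% of the stretch of the path in which the bonds change. How is that position to be judged? Judged by how far the bond changes have come, the transition state is early. Is one of the two new bonds further on than the other at this place? By the computed bond orders, C4-C5 and C1-C2 are about equally far along at the transition state.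

The next thing to know is how the same two distances and the energy stand further along the stretch. There, at 48% of the stretch of the path in which the bonds change the electronic energy at B3LYP-D3(BJ)/def2-SVP in the gas phase is 1.2 kcal/mol above the complex of the two partners, with C1-C2 at 2.27 Å (bond order 0.55), C4-C5 at 1.98 Å (0.65). Where does each new bond pass the midpoint of its own change? For the one, C1-C2 reaches half of its change at 48% of the stretch of the path in which the bonds change; for the other, C4-C5 reaches half of its change at 40% of that stretch. And is there any pause on the way? The computed path says that along the path the bonds change in one stage.

What remains is the height of the climb, and whether one number is enough to trust. The path's own top corresponds to a barrier in electronic energy above the complex of the two partners at B3LYP-D3(BJ)/def2-SVP in the gas phase that comes to 20.1 kcal/mol. A second look on the same geometries yields a barrier in electronic energy above the complex of the two partners at ωB97M-V/def2-TZVP//B3LYP-D3(BJ)/def2-SVP in the gas phase that comes to 19.4 kcal/mol.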